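`CN(C)C(=O)[CH2:3][C:8](C)(C)[N+:2](=[O:1])[O-:6]`

We start at the board with what sits where. C8 carries two methyl groups and the nitro group, joined through N2. Next door, C3 carries the dimethylamide group through its carbonyl carbon, and two hydrogens, one of them named H3. On N2 we draw O1 with a double bond and O6 with a single bond and a negative charge, and N2 itself has a positive charge. Tracing the skeleton, a chain runs from H3 through C3, C8 and N2 to O6.

We write the step out in full: `CN(C)C(=O)[CH2:3][C:8](C)(C)[N+:2](=[O:1])[O-:6]>>CN(C)C(=O)[CH:3]=[C:8](C)C.[N:2](=[O:1])[OH:6]`

Reading across the arrow, H3-C3 breaks, C8-N2 breaks and H3-O6 forms. C3-C8 rises to a double bond. One molecule goes in and two come out.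

The step drawn here, read from left to right, is a five-centre loss of nitrous acid from a nitroalkane.

The saddle point is s-cis: the non-reacting carbonyl group on C3 has its oxygen on the same side of its bond to C3 as the forming double bond C3-C8.

How high does this saddle point stand? From where do we count? And how far does the number move if we keep the structures and change the level?

We settle the convention now: energies are given in electronic energy at ωB97M-V/def2-TZVP//B3LYP-D3(BJ)/def2-SVP in the gas phase and a barrier is counted from the reactant at its lowest located minimum, unless something else is named. For this step the calculation gives a barrier that comes to 43.6 kcal/mol above the reactant at its lowest located minimum, in electronic energy at ωB97M-V/def2-TZVP//B3LYP-D3(BJ)/def2-SVP in the gas phase.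

Now the starting point. There is one reactant here, so we have no pair of partners to bring together. The path, though, has a minimum at its reactant end, and that is a starting point of its own. Counted from there, the same saddle point has a barrier that comes to 43.2 kcal/mol above the minimum at the reactant end of the path, in electronic energy at ωB97M-V/def2-TZVP//B3LYP-D3(BJ)/def2-SVP in the gas phase.

Next we keep the geometries and change only the level of theory. In the calculation, one set of structures, the saddle point and the minima on both sides as optimised at B3LYP-D3(BJ)/def2-SVP, gives a barrier in electronic energy above the reactant at its lowest located minimum in the gas phase of 40.4 kcal/mol at B3LYP-D3(BJ)/def2-SVP, 42.3 kcal/mol at B3LYP/6-31G(d), 38.7 kcal/mol at B3LYP-D3(BJ)/def2-TZVP, 41.4 kcal/mol at PBE0-D3(BJ)/def2-TZVP and 43.6 kcal/mol at ωB97M-V/def2-TZVP.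

We take the shifts against the geometry's own level one at a time. From B3LYP-D3(BJ)/def2-SVP to B3LYP/6-31G(d)//B3LYP-D3(BJ)/def2-SVP the barrier, counted from the reactant at its lowest located minimum, rises by 1.9 kcal/mol; both barriers are in electronic energy in the gas phase. Next on the board, from B3LYP-D3(BJ)/def2-SVP to B3LYP-D3(BJ)/def2-TZVP//B3LYP-D3(BJ)/def2-SVP the barrier, counted from the reactant at its lowest located minimum, falls by 1.7 kcal/mol; both barriers are in electronic energy in the gas phase. For the third comparison, from B3LYP-D3(BJ)/def2-SVP to PBE0-D3(BJ)/def2-TZVP//B3LYP-D3(BJ)/def2-SVP the barrier, counted from the reactant at its lowest located minimum, moves by 1.0 kcal/mol: the two values count as about the same; both barriers are in electronic energy in the gas phase.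

Where does the step lead?

The step has a 17.1 kcal/mol reaction energy between the minima at the two ends of the path, in electronic energy at B3LYP-D3(BJ)/def2-SVP in the gas phase.

It also has a 15.4 kcal/mol reaction energy between the minima at the two ends of the path, in electronic energy at ωB97M-V/def2-TZVP//B3LYP-D3(BJ)/def2-SVP in the gas phase.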